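Notes to self. Two bonds to make in `c1csc([C:4]#[N+:3][O-:8])c1.COC(=O)[C:1](Br)=[CH2:7]>>COC(=O)[C@@:1]1(Br)[C:4](c2cccs2)=[N:3][O:8][CH2:7]1`: C4-C1 and O8-C7. Nothing is drawn as broken outright: C1-C7 drops to a single bond, and C4-N3 is drawn triple on the left and double on the right.

Reading the partners. In `[O-:8][N+:3]#[C:4]c1cccs1`, C4 carries the thiophene ring and is tied to N3, which has the formal positive charge; N3 carries O8, which has the formal negative charge. In `[CH2:7]=[C:1](Br)C(=O)OC`, C1 carries bromine and the methyl ester group, and C7 is the methylene end. C1, C4, N3, O8 and C7 end up as a five-membered ring in the product, with bromine and the ester group both on C1 and the thiophene ring on C4.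

The step drawn here, read from left to right, is a 1,3-dipolar cycloaddition of a nitrile oxide to an alkene.

The saddle point and the minima on both sides were optimised at B3LYP-D3(BJ)/def2-SVP. At the saddle point the reacting atoms form a ring of five atoms, and the ester carbonyl is s-cis: its oxygen lies on the same side of its bond to C1 as the double bond C1-C7. Every other level below is a single point on those geometries.

Open questions: how high is the barrier at each level, how far does each level stand from the geometry's own value, and what reaction energy goes with it?

Energies are given in electronic energy at B3LYP-D3(BJ)/def2-SVP in the gas phase and a barrier is counted from the separated molecules, unless something else is named. For the saddle point the calculation has a 5.0 kcal/mol barrier above the separated molecules, in electronic energy at B3LYP-D3(BJ)/def2-SVP in the gas phase. For the whole step there is a reaction energy that comes to -41.2 kcal/mol between the separate, relaxed molecules of the two sides, in electronic energy at B3LYP-D3(BJ)/def2-SVP in the gas phase.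

Next on my list, a swap of the basis set: on those geometries the step shows a 3.7 kcal/mol barrier above the separated molecules, in electronic energy at B3LYP-D3(BJ)/6-31G(d)//B3LYP-D3(BJ)/def2-SVP in the gas phase. It pairs that with a reaction energy that comes to -44.6 kcal/mol between the separate, relaxed molecules of the two sides, in electronic energy at B3LYP-D3(BJ)/6-31G(d)//B3LYP-D3(BJ)/def2-SVP in the gas phase. Set against B3LYP-D3(BJ)/def2-SVP, B3LYP-D3(BJ)/6-31G(d)//B3LYP-D3(BJ)/def2-SVP lowers the barrier, counted from the separated molecules, by 1.3 kcal/mol; both barriers are in electronic energy in the gas phase.

Now a change of functional, with the basis set of the geometry's own level kept: here the saddle point carries a 5.6 kcal/mol barrier above the separated molecules, in electronic energy at PBE0-D3(BJ)/def2-SVP//B3LYP-D3(BJ)/def2-SVP in the gas phase. The step as a whole comes with a reaction energy that comes to -47.2 kcal/mol between the separate, relaxed molecules of the two sides, in electronic energy at PBE0-D3(BJ)/def2-SVP//B3LYP-D3(BJ)/def2-SVP in the gas phase. Set against B3LYP-D3(BJ)/def2-SVP, PBE0-D3(BJ)/def2-SVP//B3LYP-D3(BJ)/def2-SVP moves the barrier, counted from the separated molecules, by 0.6 kcal/mol: the two values count as about the same; both barriers are in electronic energy in the gas phase.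

Last on the list, the same functional with a third basis set: the saddle point now carries an 8.5 kcal/mol barrier above the separated molecules, in electronic energy at PBE0-D3(BJ)/def2-TZVP//B3LYP-D3(BJ)/def2-SVP in the gas phase. Beside it stands a reaction energy that comes to -43.7 kcal/mol between the separate, relaxed molecules of the two sides, in electronic energy at PBE0-D3(BJ)/def2-TZVP//B3LYP-D3(BJ)/def2-SVP in the gas phase. Set against B3LYP-D3(BJ)/def2-SVP, PBE0-D3(BJ)/def2-TZVP//B3LYP-D3(BJ)/def2-SVP raises the barrier, counted from the separated molecules, by 3.5 kcal/mol; both barriers are in electronic energy in the gas phase.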